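What sits beside the turning bond in this molecule, and what does the turn cost? Start with the drawing: `[F:6][c:8]1ccc[c:1]([F:2])[c:3]1-[c:9]1[c:5](n2c([n:7]1)cc(cc2)C)[CH2:4]N(C)C`. Around C9-C3, C5 bears a methylene carbon, N7 is bare, C8 bears a fluorine and C1 bears a fluorine. The moving part is C9-C3, the bond that joins the five-membered ring of the fused bicycle to the difluorinated six-membered ring. The methylene on C5 carries a dimethylamino group and the hydrogen H4, and a methyl group sits on the six-membered ring of the bicycle. No bond forms or breaks: this is a biaryl-type turn through the plane. A forecast came first, from the drawing alone, and the numbers came afterwards. Behind energies and structures stands the neural network potential OrbMol v2.

The forecaster saw a contact to pay for on each side of the flat form, with both positions beside C3 carrying fluorine. On one side, F2 had to pass the methylene on C5 with its bulky dimethylamino group, and this was taken as the main clash, softened when the methylene rotated to point H4 at F2 and lift the amine above the ring plane, and softened again by the wide exterior angles of the five-membered ring. On the other side, F6 faced the lone pair of N7, which the forecaster judged cheap in bulk but costly in repulsion between electron-rich centres. Conjugation in the flat form was thought to recover only a small part of that cost. Fluorine being small, the forecaster placed the barrier at a moderate height, well below that of a locked biaryl, and supposed that the C9-C3 bond and the ring angles would stretch and open at the flat point. For the start, the forecaster pictured strongly twisted rings, short of perpendicular, held there by residual conjugation and the gentle side at N7.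

Now follow the atoms through the turn. At the top of the barrier C5 faces C1 and N7 faces C8. The twist about C9-C3 moves from about 60° through 4° at the top of the barrier to about 65°, and at the top of the barrier the torsion C5-C9-C3-C8 comes to -174°. Here are both contacts the forecast cared about. At the top of the barrier, where C5 meets C1, H4···F2 is down to 2.00 Å. Where N7 passes C8, the nearest approach is N7···F6 at 2.53 Å. The forecast also spoke of the bond and the ring angles. C9-C3 is 1.47 Å in the starting form, 1.49 Å at the top of the barrier and 1.48 Å in the final form, and in the starting form the angle C9-C3-C8 is 122°, at the top of the barrier 122°, in the final form 121°.

Now for the cost you asked about. Numbers mean gas-phase electronic energy, counted from the first minimum. This turn has a barrier of 10.1 kcal/mol. The barrier comes from a single starting conformer. The end lies at 0.5 kcal/mol against the start, which counts as level. The potential imitates ωB97M-V with def2-TZVPD. Set beside the forecast, the guess for the barrier, 9.0 kcal/mol, ended up 1.1 kcal/mol too low. For the twist at the start the guess, 60°, equals what was computed. One ring is symmetric about the axis in the drawing, so a turn in the opposite sense brings equivalent atoms together; it was not computed.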